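`CCOC(=O)/[CH:6]=[CH:8]/[O:5][CH2:4][C:2]#[CH:3]>>CCOC(=O)[C@H:6]([CH:3]=[C:2]=[CH2:4])[CH:8]=[O:5]`

`C[Si](C)(C)C/[CH:6]=[CH:8]/[O:5][CH2:4][C:2]#[CH:3]>>C[Si](C)(C)C[C@H:6]([CH:3]=[C:2]=[CH2:4])[CH:8]=[O:5]`

Taken from left to right as drawn, the one reaction is a propargyl Claisen-type [3,3]-sigmatropic rearrangement to an allene and so is the other.

One group separates the two structures: the substituent on C6 is ethoxycarbonyl in the ethoxycarbonyl member and (trimethylsilyl)methyl in the (trimethylsilyl)methyl member. On the left-hand side each member is one open-chain molecule: a terminal alkyne, with C3 triply bonded to C2, carries the methylene carbon C4 at C2, and C4 is bonded through O5 to C8, which is double-bonded to C6. On the right-hand side each member is also one open-chain molecule, with an aldehyde group made up of C8 and O5 and an allene running through C3, C2 and C4. C6 there bears a hydrogen, the varied group, C8 and C3, and it is a stereocentre as drawn. In both reactions the right-hand side has the C6-C3 bond, which the left-hand side lacks, and O5-C4 is lost. C8-O5 rises to a double bond, C6-C8 drops to a single bond and C4-C2 rises to a double bond, while C2-C3, triple on the left, is double on the right. On both sides the varied group stands directly on C6, an atom whose bonds change: through the carbonyl carbon of the ester in the ethoxycarbonyl member, and through a methylene carbon in the (trimethylsilyl)methyl member, whose silicon lies one atom off C6.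

A difference of 1.0 kcal/mol or less is too close to call; above that, the lower reaction energy is the more negative or less positive one; only the kind of energy changes; level and medium stay B3LYP-D3(BJ)/def2-SVP and the gas phase; reactants and products keep the structures optimised at B3LYP-D3(BJ)/def2-SVP, where their harmonic frequencies are computed as well; either member's reaction energy is a difference between the reactant and the product, each at its lowest located minimum: right-hand side less left-hand side; each free energy is that of ideal gases at 1 atm and 298.15 K. In electronic energy the ethoxycarbonyl member shows a reaction energy of -15.9 kcal/mol, the (trimethylsilyl)methyl member one of -23.7 kcal/mol; the difference comes to 7.8 kcal/mol, and the lower value belongs to the (trimethylsilyl)methyl member. For the reaction energy in free energy the calculation returns -18.2 kcal/mol for the ethoxycarbonyl member and -24.2 kcal/mol for the (trimethylsilyl)methyl member; the (trimethylsilyl)methyl member's reaction energy is the lower of the two, by 6.0 kcal/mol. The difference, the (trimethylsilyl)methyl member's reaction energy less the ethoxycarbonyl member's, is itself a reaction energy: that of a formal exchange, the (trimethylsilyl)methyl member's reaction run forwards and the ethoxycarbonyl member's run backwards. On going from electronic energy to free energy the reaction energy of the ethoxycarbonyl member shifts by -2.3 kcal/mol, the one of the (trimethylsilyl)methyl member by -0.5 kcal/mol; with its sign, the difference is -7.8 kcal/mol before and -6.0 kcal/mol after the change, 1.8 kcal/mol apart. In this class, where 79 pairs of 54 reactions are counted, a reaction energy shifts by 1.2 kcal/mol in the median, a difference by 0.9 kcal/mol (sizes only); eight in ten differences change by 1.5 kcal/mol at most; a lower member can be named in electronic energy in 69 pairs: in free energy the same member is lower in 67, the other in none, and the call is too close in 2; this pair was itself counted. For a pair of the class that was not counted, estimate the difference in free energy by the one in electronic energy; eight times out of ten the two lie within 1.5 kcal/mol; the lower member stays the lower in 67 of 69 pairs that can be ranked; the 0.9 kcal/mol of a difference compares with 1.2 kcal/mol for a reaction energy on its own: larger, though not double; the accuracy of the harmonic treatment is not what these counts test. Held against that rule, this pair's difference changes by 1.8 kcal/mol, outside the rule's 1.5 kcal/mol; in electronic energy as in free energy, the lower reaction energy belongs to the (trimethylsilyl)methyl member.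

How often such an estimate holds was counted on some computed cases of the class; for further cases it may hold less often.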